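`Fc1ccccc1[C:1]#[N+:3][S-:7].c1csc([CH:8]=[CH2:2])n1>>Fc1ccccc1[C:1]1=[N:3][S:7][C@H:8](c2nccs2)[CH2:2]1`

`Fc1ccccc1[C:1]#[N+:3][S-:7].C[CH:8]=[CH2:2]>>C[C@H:8]1[S:7][N:3]=[C:1](c2ccccc2F)[CH2:2]1`

As drawn, from left to right, either reaction is a 1,3-dipolar cycloaddition of a nitrile sulfide to an alkene.

The thiazol-2-yl member and the methyl member start from the same nitrile sulfide. Its carbon C1 carries a benzene ring with a fluorine atom on the ring carbon next to the point of attachment. C1 is triply bonded to N3, which bears the formal positive charge, and N3 is bonded to S7, which bears the formal negative charge. The partner in each reaction is a terminal alkene: C2 is its methylene end, double-bonded to C8, and C8 carries one hydrogen and one further group.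

Two bonds form in both reactions: C1-C2 joins the nitrile carbon to the methylene end, and S7-C8 joins the sulfur to the substituted alkene carbon. No bond is drawn as breaking. C2-C8 drops to a single bond, and C1-N3 is drawn as a double bond in the product.

The one group that differs stands directly on C8, a reacting atom that takes on a new bond. In the thiazol-2-yl member it is a five-membered thiazole ring, attached through the ring carbon between its sulfur and nitrogen atoms. In the methyl member it is a methyl group, which makes that alkene propene.

Each product is a five-membered ring of C1, N3, S7, C8 and C2. It keeps a double bond between C1 and N3, and C8 is a stereocentre drawn with one configuration.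

The numbers compared are electronic energies in the gas phase; a barrier means, for both members, the height above the separated molecules; a gap is called only where it is larger than 1.0 kcal/mol; no structure is optimised anew for either level: the geometries are those of B3LYP-D3(BJ)/def2-SVP.

At B3LYP-D3(BJ)/def2-SVP the barrier is 2.5 kcal/mol for the thiazol-2-yl member and 5.4 kcal/mol for the methyl member, a gap of 2.9 kcal/mol with the thiazol-2-yl member as the lower.

For the thiazol-2-yl member the barrier at B3LYP-D3(BJ)/def2-TZVP is 4.9 kcal/mol, for the methyl member it is 7.6 kcal/mol; between the two lies a gap of 2.7 kcal/mol, the thiazol-2-yl member being the lower.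

Set against B3LYP-D3(BJ)/def2-SVP, B3LYP-D3(BJ)/def2-TZVP moves the thiazol-2-yl member's barrier by +2.4 kcal/mol and the methyl member's by +2.2 kcal/mol; the gap, the methyl member's barrier less the thiazol-2-yl member's, goes from +2.9 kcal/mol to +2.7 kcal/mol: a move of 0.2 kcal/mol.

Across 522 counted pairs of 364 reactions in this class, the median size of a barrier's move is 2.7 kcal/mol, that of a gap's move 0.4 kcal/mol; 0.8 kcal/mol or less is the move of eight gaps in ten; where the gap is called at B3LYP-D3(BJ)/def2-SVP, in 284 pairs, the order holds at B3LYP-D3(BJ)/def2-TZVP in 254, turns in none and is too close to call in 30; the count takes in this pair too.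

Turning to a further pair of the class, the estimate of the gap at B3LYP-D3(BJ)/def2-TZVP is the gap at B3LYP-D3(BJ)/def2-SVP, to within 0.8 kcal/mol in eight cases of ten; the barriers themselves move at least twice as far: 2.7 kcal/mol in the median against 0.4 kcal/mol; none of these numbers says how accurate either level is.

Here the gap moves by 0.2 kcal/mol, which is within the allowance of 0.8 kcal/mol; and the order stands: the lower barrier is the thiazol-2-yl member's at B3LYP-D3(BJ)/def2-SVP and at B3LYP-D3(BJ)/def2-TZVP.

How often such an estimate holds was counted on some computed cases of the class; for further cases it may hold less often.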